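One group differs between the two reactions. The 4-cyanophenyl group of `[CH2-][N+]#Cc1ccc(C#N)cc1` is replaced by the pentafluorophenyl group of `[CH2-][N+]#Cc1c(F)c(F)c(F)c(F)c1F`, and the nitrile `N#Cc1cc(F)cc(F)c1` stays the same in both. For the 4-cyanophenyl member the drawn reaction is `N#Cc1ccc([C:2]#[N+:7][CH2-:9])cc1.Fc1cc(F)cc([C:4]#[N:3])c1>>N#Cc1ccc([C:2]2=[N:7][CH2:9][N:3]=[C:4]2c2cc(F)cc(F)c2)cc1`. Read the labels with care. The varied group is bonded directly to C2, and C2-C4 forms, while C9-N3 forms in the same step. The product of each member holds a five-membered ring. So the change sits on an atom that gains a bond.

A careful reader wants three things settled before believing any story about this group. Does the barrier respond to the change at all, and in which direction? Does the transition state respond at C2, the site of the change, or also at the other reacting atoms? And does the end of the step respond?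

Energies need a stated convention: unless something else is named, an energy here is an electronic energy at ωB97M-V/def2-TZVP on geometries from B3LYP-D3(BJ)/def2-SVP in the gas phase and a barrier is counted from the separated molecules. Turning to the step itself, from the 4-cyanophenyl member to the pentafluorophenyl member the barrier in electronic energy above the separated molecules at ωB97M-V/def2-TZVP//B3LYP-D3(BJ)/def2-SVP in the gas phase goes up by 1.6 kcal/mol, from 5.8 kcal/mol to 7.4 kcal/mol.

A barrier tells the sceptic how high a saddle point stands and leaves its structure open. What has to be examined next is each saddle point, and that takes bond orders and charges: bond orders are Wiberg bond orders in the IAO basis and charges are IAO charges, at B3LYP-D3(BJ)/def2-SVP. Where on the path do the two saddle points stand? The transition state is early in both members.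

The change stands on C2. The bond to ask about next is C2-C4, and then C9-N3. Has one of them come further in the 4-cyanophenyl member? At the transition state of the 4-cyanophenyl member, C2-C4 and C9-N3 are about equally far along. And with the pentafluorophenyl group on C2? At the transition state of the pentafluorophenyl member, C2-C4 and C9-N3 are about equally far along.

Evenness has a number of its own, and the two members can be set side by side: the synchronicity at the transition state of the pentafluorophenyl member, 0.98, is larger than that at the transition state of the 4-cyanophenyl member, 0.92. What charge sits on C2, the atom that carries the group? The charge on C2 at the transition state of the pentafluorophenyl member, 0.07 e, is more positive than that at the transition state of the 4-cyanophenyl member, 0.02 e. And what of the other atoms that react, and the mean progress of the two forming bonds? The two members are about the same in the mean share of their change in bond order that the two forming bonds have made, the charge on C9, the charge on C4 and the charge on N3, all at the transition state.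

Where does the step end? The reaction energy in electronic energy between the separate, relaxed molecules of the two sides at ωB97M-V/def2-TZVP//B3LYP-D3(BJ)/def2-SVP in the gas phase for the 4-cyanophenyl member, -65.8 kcal/mol, and that for the pentafluorophenyl member, -65.8 kcal/mol, are about the same.

A sceptic has one question left: does the gap between the barriers stay when the energies are taken from the method that built the geometries? The barrier in electronic energy above the separated molecules at B3LYP-D3(BJ)/def2-SVP in the gas phase for the 4-cyanophenyl member, 3.1 kcal/mol, and that for the pentafluorophenyl member, 3.1 kcal/mol, are about the same.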